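`FC(F)[CH2:8][OH:4].C/[CH:2]=[N:5]/C>>FC(F)[CH:8]=[O:4].C[CH2:2][NH:5]C`

`Fc1ccccc1[CH2:8][OH:4].C/[CH:2]=[N:5]/C>>Fc1ccccc1[CH:8]=[O:4].C[CH2:2][NH:5]C`

As drawn, from left to right, either reaction is an uncatalysed transfer of two hydrogens from an alcohol to an imine.

Same in the difluoromethyl member and the 2-fluorophenyl member: the imine partner and the bonds that change. The imine has a methyl group and one hydrogen on C2, a methyl group on N5, and a double bond between C2 and N5. The other partner is a primary alcohol: C8 holds H8 and one further hydrogen, and O4 holds H4. Two bonds form, H8-C2 and H4-N5. Two bonds break, H8-C8 and O4-H4. C8-O4 rises to a double bond, and C2-N5 drops to a single bond.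

The one change is the group on C8, which makes that group a direct substituent on an atom whose bonds to H8 and O4 both change. In the difluoromethyl member it is a carbon bearing two fluorines and one hydrogen. In the 2-fluorophenyl member it is a benzene ring bonded to C8 through one ring carbon, with a fluorine on the neighbouring ring carbon.

The imine partner ends as ethylmethylamine in both members. The alcohol ends as an aldehyde with the changed group still on C8: difluoroacetaldehyde in the difluoromethyl member, the fluorinated benzaldehyde in the 2-fluorophenyl member.

The two barriers have the same kind of zero: the separated molecules; each structure is optimised at B3LYP-D3(BJ)/def2-SVP, and the harmonic frequencies are computed on it at the same level; the level and the medium stay the same throughout: B3LYP-D3(BJ)/def2-SVP, in the gas phase; which barrier is the lower is said only for gaps over 1.0 kcal/mol; 298.15 K and 1 atm, ideal gas, are the conditions of the free energies; from two separated molecules a barrier in free energy also counts the free motion that is lost when the two move as one at the saddle point, which the electronic energy leaves out.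

The difluoromethyl member comes to a barrier of 17.1 kcal/mol in electronic energy, the 2-fluorophenyl member to one of 15.6 kcal/mol: the two lie 1.5 kcal/mol apart, and the 2-fluorophenyl member has the lower barrier.

For the difluoromethyl member the barrier in free energy is 28.3 kcal/mol, for the 2-fluorophenyl member it is 26.2 kcal/mol, a gap of 2.1 kcal/mol with the 2-fluorophenyl member as the lower.

Going from electronic energy to free energy, the barrier of the difluoromethyl member moves by +11.2 kcal/mol, that of the 2-fluorophenyl member by +10.6 kcal/mol; the gap between the two, counted as the 2-fluorophenyl member's barrier less the difluoromethyl member's, changes from -1.5 kcal/mol to -2.1 kcal/mol, by 0.6 kcal/mol.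

With 192 pairs of 189 reactions of this class counted, 10.4 kcal/mol is the median size of a barrier's move and 0.4 kcal/mol that of a gap's; eight of ten gaps move by 1.0 kcal/mol or less; where the gap is called in electronic energy, in 103 pairs, the order holds in free energy in 88, turns in none and is too close to call in 15; the class's count takes in this pair too.

If a further pair of this class is in question, the gap in electronic energy carries over to free energy as it is, within 1.0 kcal/mol in eight cases of ten; the barriers themselves move at least twice as far: 10.4 kcal/mol in the median against 0.4 kcal/mol; how true the harmonic treatment is lies outside these numbers.

This pair's own move of the gap, 0.6 kcal/mol, lies within the 1.0 kcal/mol that covers eight cases of ten; the 2-fluorophenyl member has the lower barrier in electronic energy and in free energy alike: the order holds.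

How often such an estimate holds was counted on some computed cases of the class; for further cases it may hold less often.

Outside that comparison, on the same geometries, the more reliable ωB97M-V/def2-TZVP gives electronic barriers of 28.2 kcal/mol for the difluoromethyl member and 26.0 kcal/mol for the 2-fluorophenyl member.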